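The ring of atoms in which the bonds change in `Cl[c:7]1o[cH:1][cH:2][cH:3]1.O=C[C:6](Cl)=[CH2:8]>>O=C[C@@:6]1(Cl)[C@:7]2(Cl)O[C@@H:1]([CH:2]=[CH:3]2)[CH2:8]1` counts six at the saddle point: C7, C3, C2, C1, C8 and C6. In `Cl[c:7]1[cH:3][cH:2][cH:1]o1`, C7 bears the chlorine, and C7 and C1 are the two carbons bonded to the ring oxygen. In `[CH2:8]=[C:6](Cl)C=O`, C6 bears a chlorine and the aldehyde group, and C8 is the methylene end of the double bond. Two bonds form, C7-C6 and C1-C8. C3-C2 rises to a double bond. C7-C3 drops to a single bond, C2-C1 drops to a single bond, and C6-C8 drops to a single bond. The ring oxygen stays bonded to C7 and C1 and ends as a bridge between them. The saddle point is endo, with the aldehyde carbonyl group s-cis to the reacting C6-C8 double bond.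

The step drawn here, read from left to right, is a Diels-Alder reaction.

The saddle point and the minima on both sides were optimised at B3LYP-D3(BJ)/def2-SVP, and every other level in this discussion is a single point on those geometries. How high does the barrier stand at that level, what does each of the others do to the number, and what becomes of the reaction energy? What follows is electronic energy at B3LYP-D3(BJ)/def2-SVP in the gas phase wherever nothing else is named, with each barrier counted from the separated molecules.

Take the shifts, one level at a time. Going from B3LYP-D3(BJ)/def2-SVP to M06-2X/6-31G(d)//B3LYP-D3(BJ)/def2-SVP, in electronic energy in the gas phase, raises the barrier, counted from the separated molecules, by 3.5 kcal/mol. Next, going from B3LYP-D3(BJ)/def2-SVP to PBE0-D3(BJ)/def2-TZVP//B3LYP-D3(BJ)/def2-SVP, in electronic energy in the gas phase, moves the barrier, counted from the separated molecules, by 0.0 kcal/mol, which counts as about the same. Then, going from B3LYP-D3(BJ)/def2-SVP to ωB97M-V/def2-TZVP//B3LYP-D3(BJ)/def2-SVP, in electronic energy in the gas phase, raises the barrier, counted from the separated molecules, by 6.7 kcal/mol. And on the same geometries, going from B3LYP-D3(BJ)/def2-SVP to ωB97X-D/6-311+G(d,p)//B3LYP-D3(BJ)/def2-SVP, in electronic energy in the gas phase, raises the barrier, counted from the separated molecules, by 5.3 kcal/mol.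

Now the barriers themselves, in that same order of levels. With the saddle point and the minima on both sides kept as optimised at B3LYP-D3(BJ)/def2-SVP, the barrier in electronic energy above the separated molecules in the gas phase comes to 9.4 kcal/mol at B3LYP-D3(BJ)/def2-SVP, 12.9 kcal/mol at M06-2X/6-31G(d), 9.5 kcal/mol at PBE0-D3(BJ)/def2-TZVP, 16.2 kcal/mol at ωB97M-V/def2-TZVP and 14.7 kcal/mol at ωB97X-D/6-311+G(d,p).

The other end of the step remains. For the passage from the separated molecules to `O=C[C@]1(Cl)C[C@@H]2C=C[C@@]1(Cl)O2`, the calculation gives a -9.8 kcal/mol reaction energy in electronic energy between the separate, relaxed molecules of the two sides at B3LYP-D3(BJ)/def2-SVP in the gas phase. Next in the series comes a -15.7 kcal/mol reaction energy in electronic energy between the separate, relaxed molecules of the two sides at M06-2X/6-31G(d)//B3LYP-D3(BJ)/def2-SVP in the gas phase. Then comes a -14.2 kcal/mol reaction energy in electronic energy between the separate, relaxed molecules of the two sides at PBE0-D3(BJ)/def2-TZVP//B3LYP-D3(BJ)/def2-SVP in the gas phase. After it stands a -14.6 kcal/mol reaction energy in electronic energy between the separate, relaxed molecules of the two sides at ωB97M-V/def2-TZVP//B3LYP-D3(BJ)/def2-SVP in the gas phase. The series ends with a -13.6 kcal/mol reaction energy in electronic energy between the separate, relaxed molecules of the two sides at ωB97X-D/6-311+G(d,p)//B3LYP-D3(BJ)/def2-SVP in the gas phase.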